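`[CH2:4]1[CH2:3][CH2:6][C@H:2]([C:1](=O)Nc2c(N)ccc(-c3ccc(cc3)F)c2)[CH2:7][O:5]1`

A fluorinated benzene ring, a second benzene ring and a saturated oxygen ring make up this molecule. The benzene rings are joined directly by a single bond, with the fluorine opposite that bond. The second benzene ring carries an amino group opposite the same bond, and an amide nitrogen on the ring carbon beside the amino group. That nitrogen leads through the carbonyl carbon C1 to C2 of the oxygen ring.

`[CH2:4]1[CH2:3][CH2:6][C@H:2]([C:1](=O)Nc2c(N)ccc(-c3ccc(cc3)F)c2)[CH2:7][O:5]1`

The moving atoms are C2, C7, O5, C4, C3 and C6, which together form the whole oxygen ring. O5 is bonded to C7 and C4, and C2 is the only ring atom bearing a substituent. The benzene rings and the amide lie outside this moving set. The motion is a tetrahydropyran ring leaving its chair. C1 on C2 is axial in the starting chair. The path starts from this chair, which need not be the lower one. Both geometries and energies come from OrbMol v2 (a neural network potential).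

The forecaster began from the parent saturated ether ring, reasoning that such a ring pays a characteristic price at the crest between chair and twist-boat and keeps its twist-boat well under that crest. The shorter carbon-oxygen bonds and the missing hydrogens on O5 were judged to change this only slightly, with lower torsional strain around oxygen offset by a tighter ring. Attention then turned to C1, whose starting position on C2 seemed the less favoured one, with gauche contacts to hydrogens across the ring, softened by the absence of hydrogen on O5. The forecaster reasoned that this start was already raised and that the twist-boat offered C1 a roomier site, and took both the barrier and the end energy to fall by that penalty. The amide plane was thought free to rotate away from contacts, and a weak contact between the amide hydrogen and O5 was expected to persist and largely cancel. The aryl groups and the amino group were set aside as distant spectators. The forecast therefore placed the barrier slightly below the parent value, with the twist-boat well under that crest.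

The potential was built to copy ωB97M-V in def2-TZVPD. From the chair the ring passes to a twist-boat. The ring's puckering amplitude goes from 0.56 Å in the chair to 0.57 Å at the top and to 0.78 Å in the twist-boat. Gas-phase electronic energy is meant, measured from the starting form. The path crosses a saddle point 10.2 kcal/mol above the start. The path was followed from one initial conformer. The guess of 9.6 kcal/mol for the barrier was 0.6 kcal/mol too low. The second minimum sits 5.3 kcal/mol above the first, leaving 4.9 kcal/mol for the reverse step. For end minus start the guess came to 4.6 kcal/mol, 0.7 kcal/mol too low. The step ends before the inverted chair, which was left out.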